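`CC(=O)[C:3]#[N+:4][S-:6].C1C[C:7](=[O:5])C1`

Notes to self, on what "the barrier" means for this saddle point. An acetyl group is bonded directly to C3, and C3 is joined through N4 to the terminal S6; as drawn, N4 carries the formal plus and S6 the formal minus. On the other partner, C7 is the carbonyl carbon of a cyclic ketone, with O5 on it and two ring methylene groups next to it. That ketone's ring has four carbons. The whole step as drawn: `CC(=O)[C:3]#[N+:4][S-:6].C1C[C:7](=[O:5])C1>>CC(=O)[C:3]1=[N:4][S:6][O:5][C:7]12CCC2`.

Two bonds form, C3-C7 and S6-O5. C7-O5 drops to a single bond. C3-N4 is drawn triple on the left and double on the right. The acetyl group stays on C3 in the product. That product is a spiro compound: a five-membered ring holding nitrogen, sulfur and oxygen shares one carbon with the four-membered ring. The step drawn here, read from left to right, is a 1,3-dipolar cycloaddition of a nitrile sulfide to a carbonyl group. This way round is computed here as a rival to the other one; whether partners of these two kinds take it in an experiment is not said here.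

Open questions for later me: how high is the saddle point above the starting molecules, and how far does that figure move when the same geometries go to other levels? One structure, several correct numbers, and I want them kept apart.

To fix the convention, what follows is electronic energy at ωB97M-V/def2-TZVP on geometries from B3LYP-D3(BJ)/def2-SVP in the gas phase wherever nothing else is named, with each barrier counted from the separated molecules. The climb to the saddle point comes out as a 19.6 kcal/mol barrier in electronic energy above the separated molecules at ωB97M-V/def2-TZVP//B3LYP-D3(BJ)/def2-SVP in the gas phase.

Now the same structures under other levels, side by side. With the saddle point and the minima on both sides kept as optimised at B3LYP-D3(BJ)/def2-SVP, the barrier in electronic energy above the separated molecules in the gas phase comes to 14.0 kcal/mol at B3LYP-D3(BJ)/def2-SVP, 17.4 kcal/mol at B3LYP-D3(BJ)/def2-TZVP, 19.6 kcal/mol at M06-2X/6-311+G(d,p), 21.0 kcal/mol at ωB97X-D/6-311+G(d,p) and 19.6 kcal/mol at ωB97M-V/def2-TZVP.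

Each shift goes down against the level that made the geometries. In electronic energy in the gas phase, the change from B3LYP-D3(BJ)/def2-SVP to B3LYP-D3(BJ)/def2-TZVP//B3LYP-D3(BJ)/def2-SVP raises the barrier, counted from the separated molecules, by 3.4 kcal/mol. Staying with that reference, in electronic energy in the gas phase, the change from B3LYP-D3(BJ)/def2-SVP to M06-2X/6-311+G(d,p)//B3LYP-D3(BJ)/def2-SVP raises the barrier, counted from the separated molecules, by 5.6 kcal/mol. For the third comparison, in electronic energy in the gas phase, the change from B3LYP-D3(BJ)/def2-SVP to ωB97X-D/6-311+G(d,p)//B3LYP-D3(BJ)/def2-SVP raises the barrier, counted from the separated molecules, by 7.0 kcal/mol.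

Then where the step leads, from one end of the path to the other. The path has a reaction energy of -9.1 kcal/mol in electronic energy between the minima at the two ends of the path at B3LYP-D3(BJ)/def2-SVP in the gas phase. The path also has a reaction energy of -22.4 kcal/mol in electronic energy between the minima at the two ends of the path at ωB97M-V/def2-TZVP//B3LYP-D3(BJ)/def2-SVP in the gas phase.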